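The bonds to make, read off `[CH2:3]=[N+:9]=[N-:4].Fc1cc(F)cc([C:5]#[N:7])c1>>Fc1cc(F)cc([C:5]2=[N:7][N:4]=[N:9][CH2:3]2)c1`, are C3-C5 and N4-N7; nothing breaks outright, but C3-N9 drops to a single bond and C5-N7 drops to a double bond.

The step drawn here, read from left to right, is a 1,3-dipolar cycloaddition of a diazo compound to a nitrile.

Partner by partner, then. The diazo compound is diazomethane, `[CH2:3]=[N+:9]=[N-:4]`, a chain of three heavy atoms: C3, N9, N4. C3 is a methylene end, bearing two hydrogens and bonded to N9 alone. N9 stands in the middle of the chain, carries the formal plus charge and is double-bonded to both neighbours. N4 is the terminal nitrogen; it carries the formal minus charge and has N9 as its one neighbour.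

The nitrile is `Fc1cc(F)cc([C:5]#[N:7])c1`: a benzene ring bearing a cyano group, with C5 triple-bonded to N7 and attached directly to a ring carbon. N7 is the terminal atom of that group. Two fluorines stand on the benzene ring, each meta to the carbon that bears the cyano group.

Now the pairing of the ends. C3, the carbon end of the diazo chain, bonds to the nitrile carbon C5, and N4, the nitrogen end, bonds to the nitrile nitrogen N7. The bonds to fluorine, the benzene ring and both hydrogens on C3 stay as drawn.

What is new in `Fc1cc(F)cc([C:5]2=[N:7][N:4]=[N:9][CH2:3]2)c1` is a five-membered ring closed through C3-C5 and N4-N7, neutral as drawn, with the difluorophenyl group on C5 and a methylene at C3.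

Electronic energies in the gas phase, barriers from the separated molecules; both levels on geometries from B3LYP-D3(BJ)/def2-SVP.

The barrier of this step: 16.9 kcal/mol at B3LYP-D3(BJ)/def2-SVP; 19.4 kcal/mol at B3LYP-D3(BJ)/def2-TZVP; the move, +2.5 kcal/mol.

Eight of ten of the 47 steps of its class computed alike show a move between +2.3 kcal/mol and +7.0 kcal/mol, with a median of +3.2 kcal/mol: this step lies inside that span.

Add the class's median to a barrier at B3LYP-D3(BJ)/def2-SVP: in eight of ten or more of these steps the sum lay within 3.8 kcal/mol of the barrier at B3LYP-D3(BJ)/def2-TZVP; on a next step of the class allow for as much.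

This step's own sum, 20.1 kcal/mol, misses its barrier at B3LYP-D3(BJ)/def2-TZVP by 0.7 kcal/mol: within the allowance; with nothing added the two barriers lie 2.5 kcal/mol apart; this step is itself among the 47 steps counted.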